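`N#C[C:8]1=[C:7](C2CC2)[C@H:3]2O[C@@H:1]1[CH:5]=[CH:6]2`

A cyano group sits on C8 and a cyclopropyl group on C7, and these two carbons stand directly beside the reacting atoms C1 and C3 in `N#C[C:8]1=[C:7](C2CC2)[C@H:3]2O[C@@H:1]1[CH:5]=[CH:6]2>>N#C[c:8]1[c:7](C2CC2)[cH:3]o[cH:1]1.[CH:6]#[CH:5]`. The step drawn here, read from left to right, is a retro-Diels-Alder loss of an alkyne from a 7-oxanorbornadiene to a furan. The reactant is a bicyclic ring system with two bridgeheads, C1 and C3, each bearing one hydrogen. Three bridges join them: one oxygen atom, the double bond C7-C8, and the double bond C5-C6, whose carbons each carry one hydrogen. C1 is bonded to C8 and C5, and C3 is bonded to C7 and C6. The step breaks two bonds, C3-C6 and C1-C5, and the drawing has no new bond between atoms that were apart: every bond of the products joins atoms already bonded in the reactant. One product is the furan, a five-membered ring of the oxygen, C1, C8, C7 and C3, with one hydrogen each on C1 and C3. The other product is acetylene, made up of C5 and C6, where C5-C6 rises to a triple bond. In a drawing of the furan with alternating bonds, C3-C7 and C8-C1 gain double-bond character and C7-C8 drops to a single bond. All energies are electronic energies in the gas phase; both levels are run on one set of geometries, from B3LYP-D3(BJ)/def2-SVP; each reaction energy is taken between the separate, relaxed molecules of the two sides. This step's reaction energy reads 18.1 kcal/mol at B3LYP-D3(BJ)/def2-SVP and 13.9 kcal/mol at B3LYP-D3(BJ)/def2-TZVP; the shift is -4.2 kcal/mol. Over 242 counted steps of this class, the shift has a median of -4.5 kcal/mol, eight of ten from -6.1 kcal/mol to -3.8 kcal/mol; among those counted, this step lies inside that span. As to a further step of the class, take 4.5 kcal/mol off the value at B3LYP-D3(BJ)/def2-SVP, and the result estimates its reaction energy at B3LYP-D3(BJ)/def2-TZVP; the margin is 1.6 kcal/mol, that span's farthest reach from its median; the margin is on the shift between the two levels alone, not on how accurate either level is. For this step the rule yields 18.1 kcal/mol less 4.5 kcal/mol, that is 13.6 kcal/mol; the value computed at B3LYP-D3(BJ)/def2-TZVP is 13.9 kcal/mol, a gap of 0.3 kcal/mol, inside the margin.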